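The forecaster thought at once of a cycloaddition in which a four-carbon diene would add across a nitrogen-oxygen double bond. I want to retell that reasoning before I look at any number.

I start with the drawing. The reaction is `C/[CH:6]=[CH:8]/[CH:9]=[CH2:1].C[N:7]=[O:2]>>C[C@H:6]1[CH:8]=[CH:9][CH2:1][N:7](C)[O:2]1`. Partner A is `[CH2:1]=[CH:9]/[CH:8]=[CH:6]/C`, which bears C1, C6, C8 and C9, and partner B is `C[N:7]=[O:2]`, which bears O2 and N7. Two new bonds are needed: C1-N7 forms and C6-O2 forms. A six-membered ring results, so the product is `C[C@H:6]1[CH:8]=[CH:9][CH2:1][N:7](C)[O:2]1`. C6 carries a methyl group. C1 is a plain methylene end. N7 carries the other methyl group.

Now the forecast. The forecaster reasoned that the nitroso group would be a very reactive, electron-poor partner. It reasoned that the methyl group on C6 would push electron density through the chain toward C1. The flow of electrons should then run from C1 to N7, which the forecaster pictured as the electrophilic atom. The forecaster expected the bond to nitrogen to be the shorter of the two at the saddle point, and it expected the bond to oxygen to be the longer one. The forecaster argued that oxygen would be the less electrophilic end and that C6 would be the substituted, less accessible carbon. With a reactive nitroso group and an electron-rich diene, the barrier should be low for a cycloaddition. Both new bonds were expected to be still long at the saddle point, and the forecaster inferred that the transition state would lie early on a strongly downhill path.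

That is the forecast. I move on to the optimised saddle point, where the reacting atoms form a ring of six atoms in the exo arrangement.

I take the nitrogen end of the ring. The optimised geometry has C1-N7 at 1.97 Å at the transition state. The forecast of 2.15 Å for C1-N7 is 0.18 Å longer than the calculated value. I note the endpoint of this bond too: C1-N7 at 1.46 Å at the product end of the path.

The oxygen end comes next. Here the saddle point shows C6-O2 at 2.21 Å at the transition state. On this distance, the forecast of 2.45 Å for C6-O2 is 0.24 Å longer than the calculated value. This bond ends as C6-O2 at 1.43 Å at the product end of the path.

Lengths alone do not tell me how much bonding is there. I need bond orders, and a convention for them: charges are IAO charges and bond orders are Wiberg bond orders in the IAO basis, at B3LYP-D3(BJ)/def2-SVP. In these terms C1-N7 has covered 47% of the way to its product bond order at the transition state, and C6-O2 has covered 30% of the way to its product bond order. I also want one figure for the pair: on average the two forming bonds stand at 39% of their change in bond order. Where on the path does that put the saddle point? The blind forecast that the transition state would be early holds: the saddle point is early.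

Charge is the next thing I check. In the calculation partner A has given up 0.18 e of charge at the transition state, and partner B has taken up 0.18 e of charge at the transition state.

Only the energy is left. I fix the convention before anything else: the level is ωB97M-V/def2-TZVP//B3LYP-D3(BJ)/def2-SVP in the gas phase and the energies are given in electronic energy, unless something else is named; a barrier is counted from the separated molecules. The product side I settle quickly, with a reaction energy of -36.4 kcal/mol in electronic energy between the separate, relaxed molecules of the two sides at ωB97M-V/def2-TZVP//B3LYP-D3(BJ)/def2-SVP in the gas phase. Then the climb itself, for which the calculation finds a 20.3 kcal/mol barrier in electronic energy above the separated molecules at ωB97M-V/def2-TZVP//B3LYP-D3(BJ)/def2-SVP in the gas phase. For this height, the blind forecast of 11.0 kcal/mol for the barrier in electronic energy above the separated molecules at ωB97M-V/def2-TZVP//B3LYP-D3(BJ)/def2-SVP in the gas phase lies 9.3 kcal/mol under the calculated value.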